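I start with what is drawn. The reactant is `[H]/[N:4]=[C:3](\C)[CH:1]([NH:2]C)[CH2:9]C`. C3 is an imine carbon. It carries a methyl group and the double bond to N4, and N4 carries a hydrogen. Next to it sits C1, a saturated carbon with one hydrogen. C1 holds the amine nitrogen N2 and the methylene carbon C9 of an ethyl group. N2 has a methyl group and the hydrogen H2.

The product is `C[C:3]([NH2:4])(/[CH:1]=[N:2]/C)[CH2:9]C`. I go through the bonds one at a time. C9-C1 breaks. C3-C9 forms, so the ethyl group moves to the neighbouring carbon. N2-H2 breaks. N4-H2 forms, so the hydrogen changes nitrogen. C1-N2 rises to a double bond. C3-N4 drops to a single bond. Imine and amine have changed places, and C3 now has four substituents other than hydrogen. The reacting atoms form a ring of six at the transition state.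

What would one expect without a calculation? The forecaster reasoned that moving H2 onto N4 would make C3 hungry for electrons. It reasoned that N2 would then push density toward C1 and loosen the hold on C9. The hydrogen transfer should therefore come ahead of the carbon shift. The forecaster judged the ethyl group a poor migrator, and it thought that a neutral shift with no stabilisation of charge would be costly. The forecaster argued that the bond changes would be spread over two events, so the transition state should sit midway. The path was expected to run in two stages through one saddle point, hydrogen and then carbon.

Now I walk the path. I need conventions: energies are given in electronic energy at B3LYP-D3(BJ)/def2-SVP in the gas phase, unless something else is named, and a barrier is counted from the minimum at the reactant end of the path. Also, the charges are IAO charges and the bond orders are of Wiberg's kind, in the IAO basis.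

I look at the start of the stretch, at where H2 stands between the two nitrogens and where C9 stands between the two carbons: at 1% of the stretch of the path in which the bonds change the electronic energy at B3LYP-D3(BJ)/def2-SVP in the gas phase is 10.3 kcal/mol above the minimum at the reactant end of the path, with C3-C9 at 2.40 Å (bond order 0.02), N4-H2 at 1.95 Å (0.05), C9-C1 at 1.59 Å (0.93), N2-H2 at 1.02 Å (0.85).

Which pair moves next? For the hydrogen, along the path N2-H2 and N4-H2 change together. I pin this down: N2-H2 is half changed at 20% of the stretch of the path in which the bonds change, and N4-H2 is half changed at 21% of that stretch. I turn to the ethyl group, where C9-C1 is half changed at 45% of that stretch, and C3-C9 is half changed at 66% of that stretch. Concerning the sequence, the blind forecast that N4-H2 would change before C3-C9 along the path holds: along the path N4-H2 changes before C3-C9. The forecast that the path would run in two stages does not hold: along the path the bonds change in one stage.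

Where is the top? In the calculation the transition state lies at 44% of the stretch of the path in which the bonds change. On its character, the blind forecast that the transition state would be central does not hold: judged by how far the bond changes have come, the transition state is late.

How high is it? The path has a barrier in electronic energy above the minimum at the reactant end of the path at B3LYP-D3(BJ)/def2-SVP in the gas phase that comes to 54.0 kcal/mol. On the same geometries the second method yields a barrier in electronic energy above the minimum at the reactant end of the path at ωB97M-V/def2-TZVP//B3LYP-D3(BJ)/def2-SVP in the gas phase that comes to 58.2 kcal/mol. As to the height, the blind forecast of 48.0 kcal/mol for the barrier in electronic energy above the minimum at the reactant end of the path at B3LYP-D3(BJ)/def2-SVP in the gas phase came out 6.0 kcal/mol too low.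

I finish at the product end. The thing to check is whether C9 has settled on C3 and how distant H2 is from N2: at 99% of the stretch of the path in which the bonds change the electronic energy at B3LYP-D3(BJ)/def2-SVP in the gas phase is 25.7 kcal/mol above the minimum at the reactant end of the path, with C3-C9 at 1.80 Å (bond order 0.81), N4-H2 at 1.02 Å (0.88), C9-C1 at 2.31 Å (0.05), N2-H2 at 2.15 Å (0.03).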